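The forecaster thought of two things on seeing the structures: a reactive dipole and a plain terminal alkene. The reaction as drawn is `c1ccc([N-:8][N+:7]#[CH:1])cc1.C=CC[CH:3]=[CH2:9]>>C=CC[C@H:3]1[N:8](c2ccccc2)[N:7]=[CH:1][CH2:9]1`. As drawn, from left to right, this step is a 1,3-dipolar cycloaddition of a nitrile imine to an alkene. Partner A is `[CH:1]#[N+:7][N-:8]c1ccccc1`, which bears C1, N7 and N8, and partner B is `C=CC[CH:3]=[CH2:9]`, which bears C3 and C9. In partner A the carbon C1 bears a hydrogen and the nitrogen N8 bears a phenyl group, with N7 between them. In partner B the double bond between C3 and C9 is the one that reacts, C9 is a methylene end, and C3 carries an allyl group whose own double bond stays untouched. Two bonds form, C1-C9 and N8-C3, and a five-membered ring closes. C9-C3 drops to a single bond, and C1-N7 drops from a triple to a double bond.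

The forecaster reasoned that the addition would be strongly exothermic, so the transition state should come early. Both forming bonds should then still be long. The forecaster argued that the dominant orbital interaction should lie at C1-C9, since C1 should be the nucleophilic end of the dipole and C9 the carbon with the largest coefficient in the acceptor orbital of the alkene. The forecaster expected C1-C9 to be the shorter contact for that reason, and also because C9 would face no substituent. N8-C3 was expected to stay longer, since the allyl group on C3 and the delocalised nitrogen should hold it back. The forecaster thought that the phenyl group on N8 would spread the negative charge of the nitrogen and make this end less nucleophilic. That same phenyl group should stabilise the dipole somewhat and raise the barrier slightly. The alkene should give no strong electronic push. The forecaster inferred a barrier from this pairing of a reactive dipole with a plain alkene.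

The geometry comes next. The optimised transition state has C1-C9 at 2.28 Å at the transition state, and the forecast of 2.15 Å for C1-C9 proved 0.13 Å too short, which counts as a hit. This bond ends the path with C1-C9 at 1.51 Å at the product end of the path. The other forming bond appears as N8-C3 at 2.58 Å at the transition state; the forecast of 2.45 Å for N8-C3 proved 0.13 Å too short, which counts as a hit. Its final value is N8-C3 at 1.48 Å at the product end of the path.

How far have the bonds come? By bond order is meant the Wiberg bond order in the IAO basis, by charge the IAO charge, at B3LYP-D3(BJ)/def2-SVP. The new contacts carry C1-C9 with a bond order of 0.27 at the transition state and N8-C3 with a bond order of 0.16. Elsewhere among the reacting atoms stand C1-N7 with a bond order of 2.14, N7-N8 with a bond order of 1.40 and C9-C3 with a bond order of 1.70. In terms of progress, C1-C9 stands at 26% of its change in bond order, and N8-C3 stands at 17% of its change in bond order. On average the two forming bonds stand at 21% of their change in bond order, and the blind forecast that the transition state would be early holds: this is an early transition state. The path has a single stage. The partners carry a net charge of -0.02 e on partner A at the transition state and a net charge of 0.02 e on partner B at the transition state.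

The energies remain. Here the level is ωB97M-V/def2-TZVP//B3LYP-D3(BJ)/def2-SVP in the gas phase, energies are told in electronic energy and a barrier is measured from the separated molecules, save where something else is named. For the whole step the calculation gives a -70.5 kcal/mol reaction energy at ωB97M-V/def2-TZVP//B3LYP-D3(BJ)/def2-SVP in the gas phase, in electronic energy, between the separate, relaxed molecules of the two sides. The climb to the transition state comes out as a barrier of 5.3 kcal/mol at ωB97M-V/def2-TZVP//B3LYP-D3(BJ)/def2-SVP in the gas phase, in electronic energy, above the separated molecules. The blind forecast of 12.5 kcal/mol for the barrier in electronic energy above the separated molecules at ωB97M-V/def2-TZVP//B3LYP-D3(BJ)/def2-SVP in the gas phase proved 7.2 kcal/mol too high.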